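`FC(F)(F)c1ccc([N:4]=[N+:1]=[N-:5])cc1.C=CC[CH:7]=[CH2:2]>>C=CC[C@H:7]1[N:5]=[N:1][N:4](c2ccc(C(F)(F)F)cc2)[CH2:2]1`

`FC(F)(F)c1ccc([N:4]=[N+:1]=[N-:5])cc1.N#CC[CH:7]=[CH2:2]>>N#CC[C@H:7]1[N:5]=[N:1][N:4](c2ccc(C(F)(F)F)cc2)[CH2:2]1`

One class holds both reactions shown: taken from left to right as drawn, either one is a 1,3-dipolar cycloaddition of an azide to an alkene.

One group separates these two reactions: C7 carries an allyl group in the allyl member and a cyanomethyl group in the cyanomethyl member. I read the left-hand side of each as two molecules. One is the same aryl azide in both, a phenyl ring with a trifluoromethyl group para to N4 and the nitrogen chain N4, N1, N5 on that ring through N4. The drawing puts a plus charge on N1 and a minus charge on N5. The other molecule is a terminal alkene, with a double bond between C7 and the methylene end C2.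

The right-hand side of each is one molecule, a ring of five atoms running N4, N1, N5, C7, C2, and the formal charges are gone. The same changes appear in both members. N4-C2 forms and N5-C7 forms, so the right-hand side has two bonds that the left-hand side lacks. N4-N1 drops to a single bond, and C2-C7 drops to a single bond.

On the left, the changed group stands on C7 as a substituent of the alkene. On the right, it stands on C7 as a substituent of the ring. Each side therefore has it directly on an atom whose bonds change. Its methylene carbon is bonded to C7, and the vinyl end of the allyl group and the cyano group lie further off.

Neither the level nor the medium changes: each number is a reaction energy at B3LYP-D3(BJ)/def2-SVP in the gas phase; a difference of 1.0 kcal/mol or less is too close to call; above that, the lower reaction energy is the more negative or less positive one; structures are not part of the comparison: reactants and products are those of B3LYP-D3(BJ)/def2-SVP, and so are the harmonic frequencies; right-hand side less left-hand side, taken between the separate, relaxed molecules of the two sides: that is either member's reaction energy; free energy is meant at 298.15 K, with each molecule as an ideal gas at 1 atm; a product that is one molecule has less free motion than the two reactants had, and only the free energy counts that loss of entropy.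

The allyl member's reaction energy in electronic energy amounts to -32.0 kcal/mol, the cyanomethyl member's to -29.4 kcal/mol; the two differ by 2.6 kcal/mol, with the allyl member the lower.

The reaction energies in free energy are -14.6 kcal/mol (the allyl member) and -12.1 kcal/mol (the cyanomethyl member); the allyl member's reaction energy is the lower of the two, by 2.5 kcal/mol.

Run the cyanomethyl member's reaction forwards and the allyl member's backwards, on paper: the energy of that exchange is the cyanomethyl member's reaction energy less the allyl member's.

Between electronic energy and free energy the shifts in reaction energy are +17.4 kcal/mol for the allyl member, +17.3 kcal/mol for the cyanomethyl member: the difference goes from +2.6 kcal/mol to +2.5 kcal/mol, a change of 0.1 kcal/mol.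

The count for this class covers 490 pairs built from 505 reactions: this change of the kind of energy shifts a reaction energy by 17.6 kcal/mol and the difference within a pair by 0.4 kcal/mol, median sizes; in eight pairs out of ten the difference changes by at most 0.7 kcal/mol; 350 pairs can be ranked in electronic energy, and in free energy the ranking is unchanged in 320, reversed in 1 and lost, as too close, in 29; this pair is part of that count.

On a further pair from this class, estimate the difference in free energy by the one in electronic energy; eight times out of ten the two lie within 0.7 kcal/mol; of the 350 ranked pairs the ranking survives in 320; one reaction energy alone shifts by 17.6 kcal/mol in the median, at least double the 0.4 kcal/mol of a difference; the accuracy of the harmonic treatment is not what these counts test.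

This pair's own difference changes by 0.1 kcal/mol between the two settings, within the rule's 0.7 kcal/mol; the ranking is the same both times: the allyl member lies lower in electronic energy and in free energy.

How often such an estimate holds was counted on some computed cases of the class; for further cases it may hold less often.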